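How does this step run from left to right, `C[C@:8]1([CH:2]=O)[CH:5]=[CH:9][CH:4]=[C:1]1Oc1ccccc1>>C[C:8]1=[C:1](Oc2ccccc2)[CH:4]=[CH:9][C@@H:5]1[CH:2]=O`, and what does its barrier come to?

C2-C5 has to be made and C2-C8 has to be broken. The step drawn here, read from left to right, is a [1,5]-sigmatropic shift of an acyl group around a cyclopentadiene ring.

Take the reactant, `C[C@:8]1([CH:2]=O)[CH:5]=[CH:9][CH:4]=[C:1]1Oc1ccccc1`, atom by atom. Its ring has five carbon atoms: C8, C5, C9, C4 and C1. C8 is the one ring atom without a double bond. It carries a methyl group and a formyl group, whose carbon is C2, and it bears no hydrogen. C8 is also the stereocentre of the reactant as drawn. The two double bonds of the ring are C5-C9 and C4-C1, joined through the single bond C9-C4. C5, C9 and C4 each bear one hydrogen. C1 carries a phenoxy group through its oxygen.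

C5 and C1 are the two ring neighbours of C8. C2 leaves C8 and becomes attached to C5, so the formyl group passes to a directly neighbouring ring atom. It keeps its hydrogen and its carbon-oxygen double bond. The double bonds of the ring change places as well. C8-C1 rises to a double bond, and C9-C4 rises to a double bond. C5-C9 drops to a single bond, and C4-C1 drops to a single bond.

What is new in the product, `C[C:8]1=[C:1](Oc2ccccc2)[CH:4]=[CH:9][C@@H:5]1[CH:2]=O`, lies at the two ends of the shift. C5 now bears the formyl group and its own hydrogen, and it is the stereocentre as drawn. C8 keeps the methyl group as its one substituent.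

Barriers from the reactant at its lowest located minimum, in electronic energy, in the gas phase, on geometries optimised at B3LYP-D3(BJ)/def2-SVP. This step's barrier reads 14.2 kcal/mol at M06-2X/def2-TZVP and 16.3 kcal/mol at ωB97M-V/def2-TZVP, a move by +2.1 kcal/mol. The 60 steps of its class computed alike show +1.5 kcal/mol in the median for that change, eight of ten between +1.1 kcal/mol and +1.9 kcal/mol: this step lies over the upper end of that span. A next step of this class computed alike: its barrier at M06-2X/def2-TZVP plus the class's median, give or take 0.4 kcal/mol, is what to expect at ωB97M-V/def2-TZVP: it held in eight of ten or more of these steps. This step's own sum, 15.7 kcal/mol, misses its barrier at ωB97M-V/def2-TZVP by 0.6 kcal/mol: more than the allowance.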